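In `COC[S@@:5](=O)[O:8][C:7](C)(C)[C:3]#[CH:6]>>COC[S@:5](=O)([CH:6]=[C:3]=[C:7](C)C)=[O:8]`, the bond C6-S5 has to be made and the bond C7-O8 has to be broken. As drawn, from left to right, this step is a [2,3] rearrangement of a propargyl sulfinate to an allenyl sulfone. In the reactant, O8 links S5 to C7. S5 also carries the methoxymethyl group and a doubly bonded oxygen, while C7 bears two methyl groups and the alkyne carbon C3. The terminal alkyne carbon C6 bears one hydrogen. In the product, S5 is joined to C6, and C7 has lost its link to oxygen. C3-C7 rises to a double bond, O8-S5 rises to a double bond, and the triple bond C6-C3 of the reactant stands as a double bond in the product. At the saddle point, the reacting atoms S5, O8, C7, C3 and C6 form a ring of five atoms. The saddle point and the minima on both sides were optimised at B3LYP-D3(BJ)/def2-SVP. How high is the barrier of this step, and what reaction energy goes with it? How far do these two numbers differ from one level to the next when the structures stay as they are?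

The setting, unless another is named: electronic energy, B3LYP-D3(BJ)/def2-SVP, the gas phase; a barrier is measured from the reactant at its lowest located minimum. For the step itself, the calculation arrives at a barrier of 29.3 kcal/mol in electronic energy above the reactant at its lowest located minimum at B3LYP-D3(BJ)/def2-SVP in the gas phase. The step comes with a reaction energy of -3.4 kcal/mol in electronic energy between the reactant and the product, each at its lowest located minimum at B3LYP-D3(BJ)/def2-SVP in the gas phase.

The next level keeps the functional and takes another basis set. Here the step has a barrier of 22.5 kcal/mol in electronic energy above the reactant at its lowest located minimum at B3LYP-D3(BJ)/def2-TZVP//B3LYP-D3(BJ)/def2-SVP in the gas phase. Alongside it stands a reaction energy of -18.0 kcal/mol in electronic energy between the reactant and the product, each at its lowest located minimum at B3LYP-D3(BJ)/def2-TZVP//B3LYP-D3(BJ)/def2-SVP in the gas phase. Set against B3LYP-D3(BJ)/def2-SVP, B3LYP-D3(BJ)/def2-TZVP//B3LYP-D3(BJ)/def2-SVP lowers the barrier, counted from the reactant at its lowest located minimum, by 6.8 kcal/mol, both in electronic energy in the gas phase.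

Another functional comes next, with the basis set of the previous level. The saddle point now lies at a barrier of 23.7 kcal/mol in electronic energy above the reactant at its lowest located minimum at PBE0-D3(BJ)/def2-TZVP//B3LYP-D3(BJ)/def2-SVP in the gas phase. The two minima are linked by a reaction energy of -21.3 kcal/mol in electronic energy between the reactant and the product, each at its lowest located minimum at PBE0-D3(BJ)/def2-TZVP//B3LYP-D3(BJ)/def2-SVP in the gas phase. Set against B3LYP-D3(BJ)/def2-SVP, PBE0-D3(BJ)/def2-TZVP//B3LYP-D3(BJ)/def2-SVP lowers the barrier, counted from the reactant at its lowest located minimum, by 5.6 kcal/mol, both in electronic energy in the gas phase.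

A third functional then appears, with a basis set of its own. The step has a barrier of 35.9 kcal/mol in electronic energy above the reactant at its lowest located minimum at M06-2X/6-31G(d)//B3LYP-D3(BJ)/def2-SVP in the gas phase. With it goes a reaction energy of -3.8 kcal/mol in electronic energy between the reactant and the product, each at its lowest located minimum at M06-2X/6-31G(d)//B3LYP-D3(BJ)/def2-SVP in the gas phase. Set against B3LYP-D3(BJ)/def2-SVP, M06-2X/6-31G(d)//B3LYP-D3(BJ)/def2-SVP raises the barrier, counted from the reactant at its lowest located minimum, by 6.6 kcal/mol, both in electronic energy in the gas phase.

The last functional appears at two levels. The first of these shares its basis set with the optimisation. It assigns the step a barrier of 35.4 kcal/mol in electronic energy above the reactant at its lowest located minimum at ωB97X-D/def2-SVP//B3LYP-D3(BJ)/def2-SVP in the gas phase. Beside that barrier stands a reaction energy of -4.8 kcal/mol in electronic energy between the reactant and the product, each at its lowest located minimum at ωB97X-D/def2-SVP//B3LYP-D3(BJ)/def2-SVP in the gas phase. Set against B3LYP-D3(BJ)/def2-SVP, ωB97X-D/def2-SVP//B3LYP-D3(BJ)/def2-SVP raises the barrier, counted from the reactant at its lowest located minimum, by 6.1 kcal/mol, both in electronic energy in the gas phase.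

The second brings a basis set of its own. The step then has a barrier of 32.9 kcal/mol in electronic energy above the reactant at its lowest located minimum at ωB97X-D/6-311+G(d,p)//B3LYP-D3(BJ)/def2-SVP in the gas phase. The two ends of the path are linked by a reaction energy of -6.3 kcal/mol in electronic energy between the reactant and the product, each at its lowest located minimum at ωB97X-D/6-311+G(d,p)//B3LYP-D3(BJ)/def2-SVP in the gas phase. Set against B3LYP-D3(BJ)/def2-SVP, ωB97X-D/6-311+G(d,p)//B3LYP-D3(BJ)/def2-SVP raises the barrier, counted from the reactant at its lowest located minimum, by 3.6 kcal/mol, both in electronic energy in the gas phase. Outside that comparison, ωB97M-V/def2-TZVP, which benchmarks usually find more accurate, gives this step a barrier of 30.5 kcal/mol and a reaction energy of -14.4 kcal/mol on the same geometries.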